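Start with the drawing. `Br[C:4]1=[CH:2][C@@H:1](c2ccccc2)[N:9]=[N:8][CH2:7]1` is a six-membered ring with two nitrogens side by side in it. Two carbons flank that nitrogen pair: C1 carries a phenyl group and one hydrogen and is the stereocentre of the molecule, while C7 is a plain methylene. N9 is bonded to C1, N8 is bonded to C7, and N8 and N9 are doubly bonded to each other. Next to C1 stands C2, with one hydrogen, and C2 is doubly bonded to C4, the carbon that carries the bromine. C4 is also bonded to C7, and that closes the ring.

Written out, the reaction is `Br[C:4]1=[CH:2][C@@H:1](c2ccccc2)[N:9]=[N:8][CH2:7]1>>Br[C:4](/[CH:2]=[CH:1]\c1ccccc1)=[CH2:7].[N:9]#[N:8]`. Reading the two sides against each other, a molecule of nitrogen leaves the ring and an open chain remains. Two bonds break, C1-N9 and C7-N8, and no bond appears between atoms that were unbonded. The remaining changes are in bond order: C1-C2 rises to a double bond, C4-C7 rises to a double bond, C2-C4 drops to a single bond, and N8-N9 rises to a triple bond. The product is a diene running C7, C4, C2, C1, with the bromine on the inner carbon C4 and the phenyl group on the end carbon C1. The two hydrogens on C7 become the methylene end of the diene. The stereocentre at C1 is gone in the product, and as drawn C1-C2 is a cis double bond, with the phenyl group and C4 on the same side. The phenyl ring and the carbon-bromine bond come through unchanged as drawn.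

How high is the barrier to this loss of nitrogen?

Each number in a solvent rests on single points at the gas-phase geometries, in electronic energy at B3LYP-D3(BJ)/def2-SVP, and is set against the gas phase; the barrier is counted from the minimum at the reactant end of the path; up to 0.5 kcal/mol counts as about the same. The calculation finds a barrier of 9.5 kcal/mol in the gas phase. With the conductor-like model, acetonitrile raises the barrier by 2.0 kcal/mol; toluene raises it by 1.1 kcal/mol. With SMD, acetonitrile raises the barrier by 2.8 kcal/mol; toluene raises it by 1.5 kcal/mol. Between the conductor-like model and SMD the barrier differs most for acetonitrile: by 0.8 kcal/mol, SMD's being the higher. By charge is meant the IAO charge. The labelled atoms are the ring atoms as drawn, C1, C2, C4, C7, N8 and N9: C1-N9 and C7-N8 break, C1-C2 and C4-C7 rise to double bonds, N8-N9 rises to a triple bond, and C2-C4 drops to a single bond. The labelled atoms bear about as much charge, whatever its sign, at the transition state as at the reactant end of the path. In every 100 steps computed alike whose labelled atoms bear about as much charge, signs aside, at the transition state, acetonitrile in the conductor-like model lowers the barrier in 51, raises it in 16 and leaves it about the same in 33: this step belongs to the 16 with the higher barrier; in SMD acetonitrile raises this step's barrier.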